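`[CH3:4][OH:7].FC(F)[C:9](C(F)(F)F)=[O:1]>>[CH2:4]=[O:7].FC(F)[C@@H:9](C(F)(F)F)[OH:1]`

`[CH3:4][OH:7].FC(F)(F)[C:9](c1ccccn1)=[O:1]>>[CH2:4]=[O:7].FC(F)(F)[C@H:9](c1ccccn1)[OH:1]`

The pair shown is made of two reactions of a single class: from left to right as drawn, an uncatalysed transfer of two hydrogens from an alcohol to a carbonyl group each time.

The single change between the two structures is the group on C9: the difluoromethyl member carries a difluoromethyl group there, and the 2-pyridyl member carries a 2-pyridyl ring, joined through the ring carbon next to the nitrogen. The left-hand side of each reaction holds two molecules: methanol, with C4 as its carbon, O7 as its oxygen, H4 on C4 and H7 on O7, and a ketone with C9 as its carbonyl carbon and O1 as its carbonyl oxygen. The right-hand side holds formaldehyde, made up of C4 and O7, and a secondary alcohol with O1 as its hydroxyl oxygen. In both reactions, the right-hand side has the new bonds H4-C9 and H7-O1. The bonds H4-C4 and O7-H7 are gone. C4-O7 rises to a double bond, and C9-O1 drops to a single bond. The changed group stands directly on C9 on each side, an atom whose bonds change, and it is two bonds away from O1 and from H4.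

The level B3LYP-D3(BJ)/def2-SVP and the gas phase are common to the four reaction energies; one definition serves both members: right-hand side less left-hand side, taken between the separate, relaxed molecules of the two sides; two reaction energies within 1.0 kcal/mol of each other are too close to call; otherwise the more negative one is named as the lower; structures are not part of the comparison: reactants and products are those of B3LYP-D3(BJ)/def2-SVP, and so are the harmonic frequencies; in the zero-point-corrected energy each molecule's electronic energy is raised by the zero-point energy of its harmonic vibrations.

The difluoromethyl member has a reaction energy of -7.7 kcal/mol in electronic energy, the 2-pyridyl member one of -3.0 kcal/mol; the difference comes to 4.7 kcal/mol, and the lower value belongs to the difluoromethyl member.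

In the zero-point-corrected energy the difluoromethyl member shows a reaction energy of -7.9 kcal/mol, the 2-pyridyl member one of -3.5 kcal/mol; the two differ by 4.4 kcal/mol, with the difluoromethyl member the lower.

The 2-pyridyl member's reaction energy less the difluoromethyl member's equals the energy of an exchange on paper, in which the 2-pyridyl member's reaction runs forwards and the difluoromethyl member's backwards.

The shifts from electronic energy to the zero-point-corrected energy are -0.2 kcal/mol (the difluoromethyl member) and -0.5 kcal/mol (the 2-pyridyl member): the difference goes from +4.7 kcal/mol to +4.4 kcal/mol, a change of 0.3 kcal/mol.

The count for this class covers 242 pairs built from 215 reactions: a pair's difference changes by a median of 0.2 kcal/mol, against 0.3 kcal/mol for a reaction energy alone, both as sizes; in eight pairs out of ten the change is 0.4 kcal/mol or less; ranking is possible in electronic energy for 153 pairs: in the zero-point-corrected energy the ranking comes out the same in 145, opposite in none, too close to call in 8; that count includes this pair.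

For one more pair from the class, the difference in the zero-point-corrected energy can be put equal to the one in electronic energy, a rule that is off by 0.4 kcal/mol or less eight times out of ten; the ranking is kept in 145 of 153 ranked pairs; single reaction energies are shifted more, but less than twice as much: 0.3 kcal/mol against 0.2 kcal/mol in the median; what is measured is the change of the kind of energy, not the error of the harmonic treatment.

For this pair the rule is off by 0.3 kcal/mol, a miss within the 0.4 kcal/mol that covers eight pairs in ten; the difluoromethyl member stays the lower member, in electronic energy and in the zero-point-corrected energy.

How often such an estimate holds was counted on some computed cases of the class; for further cases it may hold less often.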